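`[H]/N=C(/N=[CH:7]/C)OC.[O:3]=[CH2:6]`

Bonds to keep straight for this step: C7-H7 breaks, C7-O3 forms, C6-H7 forms, and C6-O3 drops to a single bond. The labelled equation is `[H]/N=C(/N=[CH:7]/C)OC.[O:3]=[CH2:6]>>[H]/N=C(/N=[C:7](/C)[O:3][CH3:6])OC`.

Reading the structures: in `[H]/N=C(/N=[CH:7]/C)OC`, C7 is the imine carbon that carries a methyl group and H7. The partner is `[O:3]=[CH2:6]`, with O3 doubly bonded to C6. In the product `[H]/N=C(/N=[C:7](/C)[O:3][CH3:6])OC`, O3 sits between C7 and C6, and H7 has ended up on C6, so C6 is now the carbon of a methoxy group. Net result as drawn: the carbonyl unit has gone into the bond between C7 and H7, and the double bond from C7 to nitrogen is still there on both sides.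

At the saddle point the reacting atoms C7, H7, C6 and O3 form a ring of four atoms. All four bond changes belong to this same step.

Questions for later: how high is the barrier at the level where the geometries were optimised? What do the two other levels give as single points on those same geometries, and which way does each shift go?

Convention for these notes: the level is B3LYP-D3(BJ)/def2-SVP in the gas phase and the energies are given in electronic energy, unless something else is named; a barrier is counted from the separated molecules.

For the climb to the four-membered ring, the calculation gives a 58.3 kcal/mol barrier in electronic energy above the separated molecules at B3LYP-D3(BJ)/def2-SVP in the gas phase.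

Next level, by name the one closest to the geometry's own: the single points yield a 62.6 kcal/mol barrier in electronic energy above the separated molecules at B3LYP/def2-SVP//B3LYP-D3(BJ)/def2-SVP in the gas phase. Against the geometry's own level, in electronic energy in the gas phase, the change from B3LYP-D3(BJ)/def2-SVP to B3LYP/def2-SVP//B3LYP-D3(BJ)/def2-SVP raises the barrier, counted from the separated molecules, by 4.3 kcal/mol.

Then the remaining level, where the computed value is a 64.7 kcal/mol barrier in electronic energy above the separated molecules at ωB97M-V/def2-TZVP//B3LYP-D3(BJ)/def2-SVP in the gas phase. For the shift here, in electronic energy in the gas phase, the change from B3LYP-D3(BJ)/def2-SVP to ωB97M-V/def2-TZVP//B3LYP-D3(BJ)/def2-SVP raises the barrier, counted from the separated molecules, by 6.4 kcal/mol.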